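What is certain before any energy exists? The drawing: `c1cncc(C[S:8][O:3][CH2:1][C:2]#[CH:7])c1>>c1cncc(C[S@:8]([CH:7]=[C:2]=[CH2:1])=[O:3])c1`. On the left, S8 carries a methylene group attached to a pyridine ring, and it is bound to O3. O3 is bound to the methylene carbon C1, and C1 to C2 of a terminal alkyne whose far end is C7. On the right, S8 is bound to C7 and doubly bound to O3, and C7, C2 and C1 make up an allene. C7-S8 forms and C1-O3 breaks. C2-C1 rises to a double bond, and so does O3-S8, while C2-C7 drops from a triple to a double bond. At the transition state the reacting atoms form a ring of five atoms.

The step drawn here, read from left to right, is a [2,3]-sigmatropic rearrangement of a propargylic sulfenate to an allenyl sulfoxide.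

What should such a shift cost? From the structures one would expect an easy shift, since the five-membered arrangement should be geometrically easy. The forecaster reasoned that the breaking carbon-oxygen bond should be weak and that the sulfur lone pair should be nucleophilic. The forecaster thought that the alkyne terminus would bend less willingly than an alkene terminus, and that the barrier would sit slightly above that of the allylic analogue. And what of the energy of the whole step? The forecaster argued that the sulfinyl group should be far more stable than the weak sulfur-oxygen single bond of the sulfenate. It reasoned that this gain would outweigh the cost of making an allene from an alkyne, and that the product should lie well below the sulfenate.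

Before any figure can mean anything, its terms must be fixed: barriers are counted from the reactant at its lowest located minimum; unless something else is named they are given in electronic energy, in the gas phase, at ωB97M-V/def2-TZVP//B3LYP-D3(BJ)/def2-SVP. For this saddle point the calculation gives a 23.7 kcal/mol barrier in electronic energy above the reactant at its lowest located minimum at ωB97M-V/def2-TZVP//B3LYP-D3(BJ)/def2-SVP in the gas phase. The blind forecast of 17.0 kcal/mol for the barrier in electronic energy above the reactant at its lowest located minimum at ωB97M-V/def2-TZVP//B3LYP-D3(BJ)/def2-SVP in the gas phase was 6.7 kcal/mol too low.

Is that bare figure the one to quote? With the vibrations' zero-point term included, the answer is a 22.1 kcal/mol barrier in electronic energy with zero-point energy above the reactant at its lowest located minimum at ωB97M-V/def2-TZVP//B3LYP-D3(BJ)/def2-SVP in the gas phase. The enthalpy then offers a 21.8 kcal/mol barrier in enthalpy above the reactant at its lowest located minimum at ωB97M-V/def2-TZVP//B3LYP-D3(BJ)/def2-SVP in the gas phase. A rate needs another quantity still. The free energy of activation is the free-energy difference between the saddle point and the reactant, the quantity that enters a rate expression. Here it stands as a 23.1 kcal/mol barrier in free energy (harmonic, 1 atm) above the reactant at its lowest located minimum at ωB97M-V/def2-TZVP//B3LYP-D3(BJ)/def2-SVP in the gas phase. The low modes deserve a question of their own, and their treatment yields a 22.6 kcal/mol barrier in free energy (low modes after Grimme, 1 atm) above the reactant at its lowest located minimum at ωB97M-V/def2-TZVP//B3LYP-D3(BJ)/def2-SVP in the gas phase. The standard state remains to be tested, and here the calculation has a 23.1 kcal/mol barrier in free energy (harmonic, 1 M) above the reactant at its lowest located minimum at ωB97M-V/def2-TZVP//B3LYP-D3(BJ)/def2-SVP in the gas phase, beside a 22.6 kcal/mol barrier in free energy (low modes after Grimme, 1 M) above the reactant at its lowest located minimum at ωB97M-V/def2-TZVP//B3LYP-D3(BJ)/def2-SVP in the gas phase.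

Does the figure hang on one method? Keeping the structures of the saddle point and of the minima on both sides as B3LYP-D3(BJ)/def2-SVP gave them, the barrier in electronic energy above the reactant at its lowest located minimum in the gas phase is 21.5 kcal/mol at B3LYP-D3(BJ)/def2-SVP, 25.2 kcal/mol at M06-2X/def2-TZVP, 23.6 kcal/mol at ωB97X-D/def2-TZVP and 23.7 kcal/mol at ωB97M-V/def2-TZVP. Take the two other levels in turn. Set against B3LYP-D3(BJ)/def2-SVP, M06-2X/def2-TZVP//B3LYP-D3(BJ)/def2-SVP raises the barrier, counted from the reactant at its lowest located minimum, by 3.7 kcal/mol, both in electronic energy in the gas phase. Set against B3LYP-D3(BJ)/def2-SVP, ωB97X-D/def2-TZVP//B3LYP-D3(BJ)/def2-SVP raises the barrier, counted from the reactant at its lowest located minimum, by 2.1 kcal/mol, both in electronic energy in the gas phase.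

What of the medium? Acetonitrile is one test: going from the gas phase to a conductor-like polarizable continuum model of acetonitrile at B3LYP-D3(BJ)/def2-SVP, in electronic energy, moves the barrier, counted from the reactant at its lowest located minimum, by 0.2 kcal/mol, which counts as about the same, and going from the gas phase to the SMD (solvation model based on density) continuum model of acetonitrile at B3LYP-D3(BJ)/def2-SVP, in electronic energy, moves the barrier, counted from the reactant at its lowest located minimum, by 0.3 kcal/mol, which counts as about the same. Toluene is the other: going from the gas phase to a conductor-like polarizable continuum model of toluene at B3LYP-D3(BJ)/def2-SVP, in electronic energy, moves the barrier, counted from the reactant at its lowest located minimum, by 0.1 kcal/mol, which counts as about the same, and going from the gas phase to the SMD (solvation model based on density) continuum model of toluene at B3LYP-D3(BJ)/def2-SVP, in electronic energy, moves the barrier, counted from the reactant at its lowest located minimum, by 0.1 kcal/mol, which counts as about the same.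

Where does the step lead? The path ends at a -5.7 kcal/mol reaction energy in electronic energy between the minima at the two ends of the path at ωB97M-V/def2-TZVP//B3LYP-D3(BJ)/def2-SVP in the gas phase. The geometry level gives a 0.9 kcal/mol reaction energy in electronic energy between the minima at the two ends of the path at B3LYP-D3(BJ)/def2-SVP in the gas phase. The separated molecules show a -5.6 kcal/mol reaction energy in electronic energy between the separate, relaxed molecules of the two sides at ωB97M-V/def2-TZVP//B3LYP-D3(BJ)/def2-SVP in the gas phase. The blind forecast of -19.0 kcal/mol for the reaction energy in electronic energy between the separate, relaxed molecules of the two sides at ωB97M-V/def2-TZVP//B3LYP-D3(BJ)/def2-SVP in the gas phase was 13.4 kcal/mol too low.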